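`[CH:9]#[N+:4][NH-:8].COC(OC)[C:3]#[CH:1]`

Trust nothing but the drawing for now. Two bonds have to be made, C9-C3 and N8-C1, and no bond has to be broken outright. The reaction as drawn is `[CH:9]#[N+:4][NH-:8].COC(OC)[C:3]#[CH:1]>>COC(OC)[c:3]1[cH:9][n:4][nH:8][cH:1]1`. The step drawn here, read from left to right, is a 1,3-dipolar cycloaddition of a nitrile imine to an alkyne.

Check the left side atom by atom. In `[CH:9]#[N+:4][NH-:8]`, C9 carries one hydrogen and is triple-bonded to N4; N4 bears the formal plus charge, and N8 bears the formal minus charge and one hydrogen. In `COC(OC)[C:3]#[CH:1]`, C3 and C1 share a triple bond; C1 carries a hydrogen, and C3 carries the carbon with the two methoxy groups. The right side, `COC(OC)[c:3]1[cH:9][n:4][nH:8][cH:1]1`, holds a five-membered ring. Walk round it: C3, C9, N4, N8, C1, and back to C3. C9-N4 and C3-C1 are drawn as triple bonds on the left and as ring bonds on the right. Count the hydrogens as well: C9, N8 and C1 each carry one on both sides, and every atom on the left stands on the right. The drawing pairs C9 with C3, the carbon with the methoxy-bearing group, and N8 with C1, the carbon with the hydrogen.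

The drawing ends there, and the calculation has to take over. Its terms come next: unless something else is named, barriers are counted from the complex of the two partners and given in electronic energy, in the gas phase, at B3LYP-D3(BJ)/def2-SVP. For the bonds, bond orders are Wiberg bond orders in the IAO basis and charges are IAO charges. Along the path the bonds change in one stage.

How high is the barrier for this step? The calculation gives an 11.9 kcal/mol barrier in electronic energy above the complex of the two partners at B3LYP-D3(BJ)/def2-SVP in the gas phase. Beside it stands a 12.4 kcal/mol barrier in electronic energy above the complex of the two partners at ωB97M-V/def2-TZVP//B3LYP-D3(BJ)/def2-SVP in the gas phase.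

Where on the path does the transition state lie? The transition state comes at 21% of the stretch of the path in which the bonds change.

And how much of the bond change has happened at that saddle point? The two forming bonds have made 16% of their change in bond order at the transition state, on average: by that measure (under 40% early, over 60% late) it is early; where it lies on the way, in per cent of the stretch, is another measure.

How far apart do C9 and C3 stand there, and N8 and C1? 21% of the way along the stretch of the path in which the bonds change, the electronic energy at B3LYP-D3(BJ)/def2-SVP in the gas phase lies 11.9 kcal/mol above the complex of the two partners; C9-C3 measures 2.30 Å (bond order 0.22), N8-C1 measures 2.45 Å (0.20).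

And at the other side of the stretch, where do C9 and C3 stand, and N8 and C1? 97% of the way along that stretch, the energy lies at -86.3 kcal/mol; C9-C3 measures 1.46 Å (bond order 1.23), N8-C1 measures 1.46 Å (1.18). The point at 97% of that stretch is not the path's end: its energy stands 18.9 kcal/mol above the minimum at the product end of the path. The step has a reaction energy that comes to -105.2 kcal/mol in electronic energy between the minima at the two ends of the path at B3LYP-D3(BJ)/def2-SVP in the gas phase.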